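`Cl[C:4](=[CH2:8])[CH:3]=[O:6].CCO[CH:5]=[C:7](C)C`

I start with what the drawing gives me. Chlorine sits on C4. C3 sits next to C4 and carries the carbonyl oxygen O6. C8 is a methylene end, joined to C4 by a double bond. In the other partner, an ethoxy group sits on C5. Two methyl groups sit on C7, and C5 and C7 share a double bond. The step as drawn is `Cl[C:4](=[CH2:8])[CH:3]=[O:6].CCO[CH:5]=[C:7](C)C>>CCO[C@@H:5]1[O:6][CH:3]=[C:4](Cl)[CH2:8][C:7]1(C)C`. As drawn, from left to right, this step is a hetero-Diels-Alder reaction of a heterodiene with an alkene.

Now the bonds. Two bonds form: C8-C7 and O6-C5. The drawn product has a ring of six atoms: O6, C3, C4, C8, C7 and C5. C3-O6 drops to a single bond. C8-C4 drops to a single bond. C7-C5 drops to a single bond. C4-C3 rises to a double bond. The chlorine stays on C4, and the ethoxy group stays on C5.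

Next I set down what a forecaster expected from these structures. The forecaster reasoned that the chlorine and the carbonyl would draw electron density from the four-atom partner. It reasoned that the ethoxy group would push electron density onto C7. The forecaster expected C8-C7 to change before O6-C5 because C5 should tolerate positive character as C7 bonds to C8. The forecaster guessed a barrier lowered by that electronic pairing and raised somewhat by the two methyl groups on C7. The transition state should be central. The path should run in one stage with no intermediate.

Now I follow the path from the reactant end. For the energies, unless the sentence names something else, read every energy as electronic energy at B3LYP-D3(BJ)/def2-SVP in the gas phase and every barrier as measured from the complex of the two partners. For the bonds, the bond orders are of Wiberg's kind, in the IAO basis. I watch C8-C7 and O6-C5. 3% of the way along the stretch of the path in which the bonds change, the electronic energy at B3LYP-D3(BJ)/def2-SVP in the gas phase lies 6.4 kcal/mol above the complex of the two partners; C8-C7 measures 2.52 Å (bond order 0.09), O6-C5 measures 2.80 Å (0.03).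

Where does the transition state lie? 35% of the stretch of the path in which the bonds change lies before the transition state. The blind forecast that the transition state would be central does not hold: judged by how far the bond changes have come at the transition state, 36% on average (under 40% early, over 60% late), the transition state is early; the per cent of the stretch says where it lies on the way, which is another measure.

How high is it? The calculation gives a barrier of 20.5 kcal/mol at ωB97M-V/def2-TZVP//B3LYP-D3(BJ)/def2-SVP in the gas phase, in electronic energy, above the complex of the two partners. Beside it stands a barrier of 16.4 kcal/mol at B3LYP-D3(BJ)/def2-SVP in the gas phase, in electronic energy, above the complex of the two partners. The blind forecast of 17.0 kcal/mol for the barrier in electronic energy above the complex of the two partners at B3LYP-D3(BJ)/def2-SVP in the gas phase was 0.6 kcal/mol too high, which counts as a hit.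

Do C8-C7 and O6-C5 change together or one after the other? The blind forecast that C8-C7 would change before O6-C5 along the path holds: along the path O6-C5 lags behind C8-C7. For the two bonds in turn, C8-C7 is half changed at 32% of the stretch of the path in which the bonds change, and O6-C5 is half changed at 71% of that stretch. On the shape of the passage, the blind forecast that the path would run in one stage holds: along the path the bonds change in one stage.

I look at C8-C7 and O6-C5 once more. 51% of the way along the stretch of the path in which the bonds change, the electronic energy at B3LYP-D3(BJ)/def2-SVP in the gas phase lies 14.2 kcal/mol above the complex of the two partners; C8-C7 measures 1.66 Å (bond order 0.80), O6-C5 measures 2.43 Å (0.25). The point at 51% of that stretch is not the path's end: its energy stands 40.1 kcal/mol above the minimum at the product end of the path. The step has a -25.9 kcal/mol reaction energy at B3LYP-D3(BJ)/def2-SVP in the gas phase, in electronic energy, between the minima at the two ends of the path.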